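Two bonds have to break in `C[C:3]1(C)[N:1]=[N:6][C:8](C[N+](=O)[O-])(C[N+](=O)[O-])[S:2]1>>C[C:3](C)=[S+:2][C-:8](C[N+](=O)[O-])C[N+](=O)[O-].[N:1]#[N:6]`: C3-N1 and N6-C8. The drawing shows no bond forming between atoms that were apart. The reactant is a five-membered ring of C3, N1, N6, C8 and S2, with N1 and N6 joined by a double bond. C3 carries two methyl groups, and C8 carries two nitromethyl groups, each attached through its methylene carbon. These four groups stay unchanged in the drawing. Once C3-N1 and N6-C8 are broken, the ring is open and the right-hand side holds two molecules where the left-hand side holds one. N1 and N6 leave as dinitrogen, drawn with a triple bond. S2 stays bonded to C3 and C8 in the other molecule. In that molecule, C3-S2 rises to a double bond, S2 bears a formal positive charge, and C8 bears a formal negative charge.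

The step drawn here, read from left to right, is a loss of dinitrogen from a 2,5-dihydro-1,3,4-thiadiazole to a reactive thiocarbonyl ylide, which goes on to a thiirane in the Barton-Kellogg olefination.

The saddle point of this step and the minima on both sides were optimised at B3LYP-D3(BJ)/def2-SVP in the gas phase. Every other level named below is a single point on those structures. How high does the saddle point stand above the reactant? How far does that figure differ from level to level? And what separates the two sides of the drawn equation at each level? Energies are given in electronic energy at B3LYP-D3(BJ)/def2-SVP in the gas phase, unless something else is named, and a barrier is counted from the reactant at its lowest located minimum.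

Three single-point levels stand beside the level of the optimisation, and the differences come ahead of the barriers themselves. In the calculation, going from B3LYP-D3(BJ)/def2-SVP to B3LYP/6-31G(d)//B3LYP-D3(BJ)/def2-SVP, in electronic energy in the gas phase, raises the barrier, counted from the reactant at its lowest located minimum, by 1.1 kcal/mol. Next, going from B3LYP-D3(BJ)/def2-SVP to B3LYP/def2-SVP//B3LYP-D3(BJ)/def2-SVP, in electronic energy in the gas phase, raises the barrier, counted from the reactant at its lowest located minimum, by 1.1 kcal/mol. For the third single-point level, going from B3LYP-D3(BJ)/def2-SVP to PBE0-D3(BJ)/def2-TZVP//B3LYP-D3(BJ)/def2-SVP, in electronic energy in the gas phase, raises the barrier, counted from the reactant at its lowest located minimum, by 2.9 kcal/mol.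

Now the height of the saddle point itself, taken in the same order of levels. For the step from the ring to the open product and dinitrogen, the barrier in electronic energy above the reactant at its lowest located minimum in the gas phase, always with the saddle point and the minima on both sides as optimised at B3LYP-D3(BJ)/def2-SVP, comes to 25.3 kcal/mol at B3LYP-D3(BJ)/def2-SVP, 26.4 kcal/mol at B3LYP/6-31G(d), 26.4 kcal/mol at B3LYP/def2-SVP and 28.2 kcal/mol at PBE0-D3(BJ)/def2-TZVP.

The remaining question concerns the two sides of the equation, with the ring on one side and the two separate molecules on the other. The calculation gives a 6.9 kcal/mol reaction energy in electronic energy between the separate, relaxed molecules of the two sides at B3LYP-D3(BJ)/def2-SVP in the gas phase. Single points on the same minima give a 4.4 kcal/mol reaction energy in electronic energy between the separate, relaxed molecules of the two sides at B3LYP/6-31G(d)//B3LYP-D3(BJ)/def2-SVP in the gas phase and a 1.0 kcal/mol reaction energy in electronic energy between the separate, relaxed molecules of the two sides at B3LYP/def2-SVP//B3LYP-D3(BJ)/def2-SVP in the gas phase. The remaining single-point level gives a 4.9 kcal/mol reaction energy in electronic energy between the separate, relaxed molecules of the two sides at PBE0-D3(BJ)/def2-TZVP//B3LYP-D3(BJ)/def2-SVP in the gas phase.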